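`C[C:3]1(C)[O:1][CH:5]=[C:2]1c1ccoc1`

Let's start with the four-membered ring on the board. C3 carries two methyl groups and is bonded to O1. C2 carries a furan ring and is bonded to C3. C5 carries one hydrogen, has a double bond to C2, and closes the ring through O1.

The step we want to think through is `C[C:3]1(C)[O:1][CH:5]=[C:2]1c1ccoc1>>C[C:3](C)=[C:2](c1ccoc1)[CH:5]=[O:1]`.

Reading across the arrow, O1-C3 breaks. O1-C5 rises to a double bond, C2-C3 rises to a double bond, and C5-C2 drops to a single bond. The right-hand side is an open chain with an aldehyde end, and the furan ring is drawn the same on both sides. The step drawn here, read from left to right, is a four-electron ring opening of a 2H-oxete.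

The saddle point and the minima on both sides are optimised at B3LYP-D3(BJ)/def2-SVP, and every other level we take up is a single point on those structures. How high is the barrier at each level? What is the reaction energy at each level? And how far does each barrier differ from the one at the geometry's own level?

Unless something else is named, an energy here is an electronic energy at B3LYP-D3(BJ)/def2-SVP in the gas phase, and a barrier is counted from the reactant at its lowest located minimum. Our starting entry for the opening of the ring is a 25.1 kcal/mol barrier at B3LYP-D3(BJ)/def2-SVP in the gas phase, in electronic energy, above the reactant at its lowest located minimum. Beside it we write a 28.9 kcal/mol barrier at PBE0-D3(BJ)/def2-SVP//B3LYP-D3(BJ)/def2-SVP in the gas phase, in electronic energy, above the reactant at its lowest located minimum. With the other basis set, the calculation gives a 27.6 kcal/mol barrier at PBE0-D3(BJ)/def2-TZVP//B3LYP-D3(BJ)/def2-SVP in the gas phase, in electronic energy, above the reactant at its lowest located minimum. The next entry on the board is a 32.4 kcal/mol barrier at M06-2X/6-31G(d)//B3LYP-D3(BJ)/def2-SVP in the gas phase, in electronic energy, above the reactant at its lowest located minimum. The last one is a 28.2 kcal/mol barrier at ωB97X-D/6-311+G(d,p)//B3LYP-D3(BJ)/def2-SVP in the gas phase, in electronic energy, above the reactant at its lowest located minimum.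

Now the open chain against the four-membered ring. We begin with a reaction energy of -20.0 kcal/mol at B3LYP-D3(BJ)/def2-SVP in the gas phase, in electronic energy, between the reactant and the product, each at its lowest located minimum. Next to it stands a reaction energy of -15.9 kcal/mol at PBE0-D3(BJ)/def2-SVP//B3LYP-D3(BJ)/def2-SVP in the gas phase, in electronic energy, between the reactant and the product, each at its lowest located minimum. The other basis set brings a reaction energy of -15.9 kcal/mol at PBE0-D3(BJ)/def2-TZVP//B3LYP-D3(BJ)/def2-SVP in the gas phase, in electronic energy, between the reactant and the product, each at its lowest located minimum. Then we have a reaction energy of -17.4 kcal/mol at M06-2X/6-31G(d)//B3LYP-D3(BJ)/def2-SVP in the gas phase, in electronic energy, between the reactant and the product, each at its lowest located minimum. The list closes with a reaction energy of -18.1 kcal/mol at ωB97X-D/6-311+G(d,p)//B3LYP-D3(BJ)/def2-SVP in the gas phase, in electronic energy, between the reactant and the product, each at its lowest located minimum.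

Now we go back to the barriers and set each single point against the starting entry, in the same order. For the first of them, from B3LYP-D3(BJ)/def2-SVP to PBE0-D3(BJ)/def2-SVP//B3LYP-D3(BJ)/def2-SVP the barrier, counted from the reactant at its lowest located minimum, rises by 3.8 kcal/mol; both barriers are in electronic energy in the gas phase. For the second, from B3LYP-D3(BJ)/def2-SVP to PBE0-D3(BJ)/def2-TZVP//B3LYP-D3(BJ)/def2-SVP the barrier, counted from the reactant at its lowest located minimum, rises by 2.5 kcal/mol; both barriers are in electronic energy in the gas phase. For the third, from B3LYP-D3(BJ)/def2-SVP to M06-2X/6-31G(d)//B3LYP-D3(BJ)/def2-SVP the barrier, counted from the reactant at its lowest located minimum, rises by 7.3 kcal/mol; both barriers are in electronic energy in the gas phase. And for the fourth, from B3LYP-D3(BJ)/def2-SVP to ωB97X-D/6-311+G(d,p)//B3LYP-D3(BJ)/def2-SVP the barrier, counted from the reactant at its lowest located minimum, rises by 3.1 kcal/mol; both barriers are in electronic energy in the gas phase.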